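`Clc1cccc([N:5]=[N+:3]=[N-:7])c1.C[C:1]([N+](=O)[O-])=[CH2:2]`

The forecaster thought at once of the nitro group on C1. The step in front of it is this one: `Clc1cccc([N:5]=[N+:3]=[N-:7])c1.C[C:1]([N+](=O)[O-])=[CH2:2]>>C[C@:1]1([N+](=O)[O-])[N:5](c2cccc(Cl)c2)[N:3]=[N:7][CH2:2]1`. The step drawn here, read from left to right, is a 1,3-dipolar cycloaddition of an azide to an alkene. Partner A is `[N-:7]=[N+:3]=[N:5]c1cccc(Cl)c1`, which bears N3, N5 and N7, and partner B is `[CH2:2]=[C:1](C)[N+](=O)[O-]`, which bears C1 and C2.

C1 carries a methyl group and the nitro group, and C2 is a methylene end. N5 carries the chlorinated aryl ring, N7 is the terminal nitrogen and N3 is the central one. Two bonds form, N5-C1 and N7-C2, and a ring of five atoms closes.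

How long should each new bond be at the saddle point? The forecaster reasoned that the nitro group would withdraw electrons strongly from the alkene. It concluded that C2 would be the electrophilic end, and it thought that C1 would be the place to stabilize negative charge. The forecaster mistakenly argued that N7 should carry the nucleophilic lone-pair character, though the nucleophilic end of an azide is the substituted nitrogen, here N5. N5 was wrongly thought to be the less nucleophilic end, being bound to the aryl ring. From that mistaken premise the forecaster inferred that N7 with C2 and N5 with C1 would be the natural polarity match. It expected N7-C2 to be the shorter contact at the saddle point. The forecaster reasoned that N5-C1 would stay the longer one, with both the methyl and nitro groups on C1 and with no such driving force.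

How high should the climb be? The forecaster judged that the strong acceptor and the polarizable azide would make the barrier easier than in an unactivated case. It reasoned that the groups on C1 and the lost conjugation of the nitro group would cost something. The aryl azide should also be only a modest dipole. The forecaster expected a barrier that weighed these gains against these costs, counted from the complex of the two partners.

Where on the path should the saddle point lie? The forecaster reasoned that both forming bonds would still be long against their final values. It expected the alkene to be only partly pyramidalized, and it concluded that the transition state would be early.

Now to the calculation, and to the lengths. The optimised saddle point has an N5-C1 distance of 2.19 Å at the transition state. The forecast of 2.42 Å for N5-C1 was 0.23 Å too long. The second new bond comes out with an N7-C2 distance of 2.00 Å. The forecast of 2.12 Å for N7-C2 was 0.12 Å too long, which counts as a hit. In the finished ring the computed structure has an N5-C1 distance of 1.44 Å at the product end of the path and an N7-C2 distance of 1.47 Å.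

Which frontier orbitals of the two partners lie closest to each other? The gap from the HOMO of partner A to the LUMO of partner B at B3LYP-D3(BJ)/def2-SVP, 4.1 eV, is smaller than the gap from the HOMO of partner B to the LUMO of partner A at B3LYP-D3(BJ)/def2-SVP, 6.7 eV. The levels in that pairing are the HOMO of partner A at -6.6 eV at B3LYP-D3(BJ)/def2-SVP and the LUMO of partner B at -2.5 eV at B3LYP-D3(BJ)/def2-SVP.

What does the step cost in energy? What follows is electronic energy at M06-2X/def2-TZVP on geometries from B3LYP-D3(BJ)/def2-SVP in the gas phase wherever nothing else is named, with each barrier counted from the complex of the two partners. Reshaping the azide takes 23.1 kcal/mol of electronic energy to distort partner A into its transition-state shape at B3LYP-D3(BJ)/def2-SVP in the gas phase. The alkene needs 9.0 kcal/mol of electronic energy to distort partner B into its transition-state shape at B3LYP-D3(BJ)/def2-SVP in the gas phase. Against these costs the calculation sets an electronic interaction energy of -21.3 kcal/mol between the two distorted partners at the transition state at B3LYP-D3(BJ)/def2-SVP in the gas phase. From the separated molecules it arrives at a 10.9 kcal/mol barrier in electronic energy above the separated molecules at B3LYP-D3(BJ)/def2-SVP in the gas phase. For the step as the text counts it, the climb comes out as a 26.8 kcal/mol barrier in electronic energy above the complex of the two partners at M06-2X/def2-TZVP//B3LYP-D3(BJ)/def2-SVP in the gas phase. The blind forecast of 15.5 kcal/mol for the barrier in electronic energy above the complex of the two partners at M06-2X/def2-TZVP//B3LYP-D3(BJ)/def2-SVP in the gas phase was 11.3 kcal/mol too low. The whole path ends with a reaction energy of -19.2 kcal/mol in electronic energy between the minima at the two ends of the path at M06-2X/def2-TZVP//B3LYP-D3(BJ)/def2-SVP in the gas phase.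

The last question is the place of the saddle point on the path. By bond order is meant the Wiberg bond order in the IAO basis, by charge the IAO charge, at B3LYP-D3(BJ)/def2-SVP. Along the path the bonds change in one stage. The two new bonds show a bond order of 0.29 for N5-C1 at the transition state and a bond order of 0.45 for N7-C2. The bonds that the partners bring along stand at a bond order of 1.40 for N5-N3, a bond order of 1.45 for C1-C2 and a bond order of 2.06 for N7-N3. In the calculation, N5-C1 has covered 29% of the way to its product bond order, and N7-C2 has covered 45% of the way to its product bond order. The two forming bonds have made 37% of their change in bond order on average. The blind forecast that the transition state would be early holds: this is an early transition state.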